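In `CCC(C)(C)[S@H+:2][Si-:6](C)C>>CCC(C)(C)[S:2][SiH:6](C)C`, the bond Si6-H2 has to be made and the bond S2-H2 has to be broken. As drawn, from left to right, this step is a shift of a hydrogen from sulfur to silicon in the Lewis adduct of a silylene with a single thiol molecule, the second half of the insertion into the S-H bond, computed in the gas phase.

On the left, S2 bears a formal positive charge and three neighbours: the tertiary carbon of a branched alkyl group of five carbons, the silicon Si6 and the hydrogen H2. Si6 bears a formal negative charge and three neighbours: two methyl groups and S2. On the right, both formal charges are gone: S2 has two neighbours, the same tertiary carbon and Si6, while Si6 has four, namely the two methyl groups, S2 and the former H2. S2 and Si6 are bonded to each other on both sides of the arrow, so H2 travels between two atoms that are already neighbours. As drawn, no bond to carbon is made or broken.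

What the drawing leaves open is a matter of position and height: where along the path the transition state lies, how high it stands, and how the two ends of the path compare in energy. Before any number, the conventions: energies are given in electronic energy at B3LYP-D3(BJ)/def2-SVP in the gas phase and a barrier is counted from the minimum at the reactant end of the path, unless something else is named. Bond orders are Wiberg bond orders in the IAO basis.

The atoms to watch are H2 and its two partners, S2 and Si6, and the bonds to follow are Si6-H2 and S2-H2. 9% into the stretch of the path in which the bonds change, the electronic energy at B3LYP-D3(BJ)/def2-SVP in the gas phase stands at 8.8 kcal/mol above the minimum at the reactant end of the path; Si6-H2 is 2.27 Å long (bond order 0.07), S2-H2 is 1.37 Å long (0.89).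

Where does the transition state lie? 62% of the stretch of the path in which the bonds change lies before the transition state. What do Si6-H2 and S2-H2 look like at that place on the path? 62% into the stretch of the path in which the bonds change, the electronic energy at B3LYP-D3(BJ)/def2-SVP in the gas phase stands at 12.8 kcal/mol above the minimum at the reactant end of the path; Si6-H2 is 1.68 Å long (bond order 0.51), S2-H2 is 1.62 Å long (0.45). How far have the two bonds come on their way there? Early or late is judged here by the bond orders: on average the two forming and breaking bonds have come 57% of their way at the transition state (early under 40%, late over 60%), which makes it central; the place on the way, in per cent of the stretch, is a second measure.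

How high is the climb to that place? The calculation gives a 12.8 kcal/mol barrier at B3LYP-D3(BJ)/def2-SVP in the gas phase, in electronic energy, above the minimum at the reactant end of the path. Beside it stands a 16.1 kcal/mol barrier at ωB97M-V/def2-TZVP//B3LYP-D3(BJ)/def2-SVP in the gas phase, in electronic energy, above the minimum at the reactant end of the path. The path has a single stage.

Then the eye returns to the same two bonds, Si6-H2 and S2-H2. 91% into the stretch of the path in which the bonds change, the electronic energy at B3LYP-D3(BJ)/def2-SVP in the gas phase stands at 7.5 kcal/mol above the minimum at the reactant end of the path; Si6-H2 is 1.52 Å long (bond order 0.81), S2-H2 is 1.97 Å long (0.14).

From the point at 91% of that stretch the energy has 58.0 kcal/mol yet to fall to the minimum at the product end of the path. The calculation puts the whole step at a -50.5 kcal/mol reaction energy at B3LYP-D3(BJ)/def2-SVP in the gas phase, in electronic energy, between the minima at the two ends of the path.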